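`COc1ccc([C:3]2=[C:5](Cl)[C@@H:4]3CC[C@H:6]2[C:7]3=[O:9])cc1`

The carbonyl carbon C7 is double-bonded to O9 and singly bonded to C4 and C6, so it bridges the ring. C4 is attached to C5, which bears the chlorine. C6 is attached to C3, which bears the para-methoxyphenyl group. C3 and C5 are joined by the ring double bond, and two methylene groups link C4 and C6 along the other side. The reaction as drawn is `COc1ccc([C:3]2=[C:5](Cl)[C@@H:4]3CC[C@H:6]2[C:7]3=[O:9])cc1>>COc1ccc([C:3]2=[CH:6]CC[CH:4]=[C:5]2Cl)cc1.[C-:7]#[O+:9]`. The step drawn here, read from left to right, is a cheletropic loss of carbon monoxide from a cyclic ketone to a diene. Two bonds break, C4-C7 and C6-C7, and C7 departs with O9 as carbon monoxide. In the drawn product, C4-C5 rises to a double bond, C3-C6 rises to a double bond, C7-O9 rises to a triple bond, and C5-C3 drops to a single bond.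

How high is the saddle point of this step? How does the number change with the kind of energy quoted, and with the point from which the count starts? The level is ωB97M-V/def2-TZVP//B3LYP-D3(BJ)/def2-SVP in the gas phase, the energies are given in electronic energy and a barrier is counted from the reactant at its lowest located minimum, unless something else is named. This step has a barrier that comes to 39.4 kcal/mol in electronic energy above the reactant at its lowest located minimum at ωB97M-V/def2-TZVP//B3LYP-D3(BJ)/def2-SVP in the gas phase.

Zero-point energy is the vibrational energy that a molecule retains even in its lowest vibrational state. Next comes a barrier that comes to 36.6 kcal/mol in electronic energy with zero-point energy above the reactant at its lowest located minimum at ωB97M-V/def2-TZVP//B3LYP-D3(BJ)/def2-SVP in the gas phase. Then stands a barrier that comes to 37.1 kcal/mol in enthalpy above the reactant at its lowest located minimum at ωB97M-V/def2-TZVP//B3LYP-D3(BJ)/def2-SVP in the gas phase. The free-energy count starts at a barrier that comes to 35.8 kcal/mol in free energy (harmonic, 1 atm) above the reactant at its lowest located minimum at ωB97M-V/def2-TZVP//B3LYP-D3(BJ)/def2-SVP in the gas phase. At the level of the geometries, the barrier, counted from the reactant at its lowest located minimum, falls by 3.6 kcal/mol when free energy (harmonic, 1 atm) takes the place of electronic energy at B3LYP-D3(BJ)/def2-SVP in the gas phase. The treatment of low modes brings a barrier that comes to 36.2 kcal/mol in free energy (low modes after Grimme, 1 atm) above the reactant at its lowest located minimum at ωB97M-V/def2-TZVP//B3LYP-D3(BJ)/def2-SVP in the gas phase. The standard state comes last, with a barrier that comes to 35.8 kcal/mol in free energy (harmonic, 1 M) above the reactant at its lowest located minimum at ωB97M-V/def2-TZVP//B3LYP-D3(BJ)/def2-SVP in the gas phase and a barrier that comes to 36.2 kcal/mol in free energy (low modes after Grimme, 1 M) above the reactant at its lowest located minimum at ωB97M-V/def2-TZVP//B3LYP-D3(BJ)/def2-SVP in the gas phase.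

From where is the barrier counted? The reactant is a single molecule. Its path has a minimum of its own at the reactant end, which serves as a starting point too, and there the step has a barrier that comes to 39.4 kcal/mol in electronic energy above the minimum at the reactant end of the path at ωB97M-V/def2-TZVP//B3LYP-D3(BJ)/def2-SVP in the gas phase.

Where does the step lead? The step has an 8.4 kcal/mol reaction energy in electronic energy between the minima at the two ends of the path at ωB97M-V/def2-TZVP//B3LYP-D3(BJ)/def2-SVP in the gas phase. The path shows an 11.5 kcal/mol reaction energy in electronic energy between the minima at the two ends of the path at B3LYP-D3(BJ)/def2-SVP in the gas phase.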